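What could the forecaster see here, and what stayed hidden from it? It had the reaction as drawn: `COC(=O)[N:8]=[N+:4]=[N-:5].CCC[CH:9]=[CH2:2]>>CCC[C@@H:9]1[N:5]=[N:4][N:8](C(=O)OC)[CH2:2]1`. It also had the bonds that change, the level and the medium. Every number of the calculation stayed hidden from it.

The step drawn here, read from left to right, is a 1,3-dipolar cycloaddition of an azide to an alkene.

Partner A is `COC(=O)[N:8]=[N+:4]=[N-:5]`, which bears N4, N5 and N8, and partner B is `[CH2:2]=[CH:9]CCC`, which bears C2 and C9.

What can be read off the drawing? N8 carries the ester group and is joined to N4, and N4 is joined to N5. C2 is the terminal carbon of the double bond, and C9 carries the propyl chain. Two bonds form, N8-C2 and N5-C9, and they close a ring of five atoms. C2-C9 and N8-N4 each drop to a single bond.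

What would someone conclude from this alone? The forecaster reasoned that the ester group would draw electron density out of the azide. It expected the filled pi orbital of the alkene to meet the empty pi orbital of the azide. The forecaster argued that the larger lobes should lie on C2 and N8, but it was mistaken about N8: the empty pi orbital of an azide has its larger lobe on the terminal nitrogen, here N5. From that mistaken premise it expected N8-C2 to be the more advanced bond at the transition state, and it expected N5-C9 to stay stretched. The forecaster reasoned that additions of this sort to unactivated alkenes would need heating. It thought the ester group would narrow the orbital gap somewhat, and it thought the propyl group would give only weak activation. The forecaster pictured both new bonds still beyond bonded distances and the ring only partly formed. It concluded that the transition state would be central.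

What has to be known first is the kind of path. The optimised saddle point has a single imaginary frequency of 323i cm-1, and the path runs in one stage.

Where do the two new bonds stand at that point? The structure has an N8-C2 distance of 2.17 Å at the transition state. The forecast of 2.10 Å for N8-C2 is 0.07 Å shorter than the calculated value and counts as a hit. For the bond to the carbon with the propyl chain, the calculation has an N5-C9 distance of 2.15 Å. The forecast of 2.35 Å for N5-C9 is 0.20 Å longer than the calculated value. For scale, the finished ring has an N8-C2 distance of 1.46 Å at the product end of the path and an N5-C9 distance of 1.49 Å.

What does it cost to reach that geometry? Unless something else is named, barriers are counted from the complex of the two partners and given in electronic energy, in the gas phase, at PBE0-D3(BJ)/def2-TZVP//B3LYP-D3(BJ)/def2-SVP. The climb comes out as a barrier of 20.5 kcal/mol above the complex of the two partners, in electronic energy at PBE0-D3(BJ)/def2-TZVP//B3LYP-D3(BJ)/def2-SVP in the gas phase. The blind forecast of 20.5 kcal/mol for the barrier in electronic energy above the complex of the two partners at PBE0-D3(BJ)/def2-TZVP//B3LYP-D3(BJ)/def2-SVP in the gas phase is exactly the calculated value and counts as a hit.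

And what lies at the far end of the path? The calculation has a -28.4 kcal/mol reaction energy between the minima at the two ends of the path, in electronic energy at PBE0-D3(BJ)/def2-TZVP//B3LYP-D3(BJ)/def2-SVP in the gas phase.

Which pair of frontier orbitals stands closer in energy? The gap from the HOMO of partner A to the LUMO of partner B at B3LYP-D3(BJ)/def2-SVP, 8.5 eV, is larger than the gap from the HOMO of partner B to the LUMO of partner A at B3LYP-D3(BJ)/def2-SVP, 5.6 eV.

Does charge pass between the partners on the way up? Charges are IAO charges and bond orders are Wiberg bond orders in the IAO basis, at B3LYP-D3(BJ)/def2-SVP. Partner B has given up 0.12 e of charge at the transition state, and partner A has taken up 0.12 e of charge at the transition state.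

How far have the bonds come at the saddle point? The two new ones stand at an N8-C2 bond order of 0.30 at the transition state and an N5-C9 bond order of 0.35. The bonds of the two partners stand at an N8-N4 bond order of 1.36, a C2-C9 bond order of 1.56 and an N4-N5 bond order of 2.14. N8-C2 has made 32% of its change in bond order, and N5-C9 has made 36% of its change in bond order. The two forming bonds have made 34% of their change in bond order on average.

One question remains, the look of the transition state: the blind forecast that the transition state would be central does not hold: the transition state is early.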